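Notes to self on a four-centre exchange, forecast against calculation. What the forecaster could see: the drawn structures, the list of bonds that change, the level and the medium. What it could not see: any length, bond order, charge or energy from the calculation.

The structures. The reactants are the imine `[H]/N=[CH:9]/C` and the carbamic acid `C[N:1](C)[C:7](=O)O`. The products are `[H]/N=[C:9](/C)[N:1](C)C` and `O=[CH:7]O`. In the imine, C9 carries H9, a methyl group and the doubly bonded nitrogen. In the acid, C7 carries N1 with its two methyl groups, the carbonyl oxygen and the hydroxyl group. Between the reactant and product pictures, C9-H9 breaks and N1-C7 breaks. C7-H9 forms and N1-C9 forms. The reacting atoms N1, C7, H9 and C9 make a ring of four atoms at the transition state. On the product side, C9 has the dimethylamino group where H9 was, and C7 has the former H9 where N1 was.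

Now the forecast. The forecaster pictured a hydrogen with hydridic character going to C7 and a nucleophilic nitrogen going to C9, and it reasoned that the two changes would support each other electronically. The forecaster thought the neighbouring groups would give only limited help. It reasoned that the conjugation between N1 and the carbonyl group would have to be given up at a cost in energy. The forecaster argued that a tight four-centre arrangement with four bonds changing should be costly in itself, so it expected a high barrier. For the geometry, the forecaster expected H9 to sit roughly between C9 and C7, with C9-H9 stretched beyond an ordinary bond of that kind. The forecaster judged N1-C7 to be short and partly double in the reactant, and it expected that bond to be considerably elongated at the saddle point but not broken. The forecaster assumed a reaction energy near zero and bond changes of about equal advance, so it expected a central transition state.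

The RGD1 data set reports no path followed from this saddle point at a DFT level; it assigned the saddle point to this reaction with a trained classifier. The saddle point and the energies are the set's: electronic energies at B3LYP-D3/TZVP in the gas phase, each side as the set optimised it, each molecule on its own. Ours, at B3LYP-D3(BJ)/def2-SVP on the set's geometries, are the bond orders (Wiberg, IAO basis) and the IAO charges.

Geometry comes before energies. For the hydrogen's old bond, the optimised saddle point has C9-H9 at 1.45 Å at the transition state. On that length, the forecast of 1.35 Å for C9-H9 came out 0.10 Å too short, which counts as a hit. Its new partner is C7, and the same structure shows C7-H9 at 1.34 Å. Next the nitrogen's old bond: the computed structure puts N1-C7 at 1.56 Å. The forecast of 1.90 Å for N1-C7 came out 0.34 Å too long. The new bond of the nitrogen appears with N1-C9 at 1.86 Å.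

The bond orders describe the same picture from another side. For the two breaking bonds, the bond order of N1-C7 at the transition state, 0.78, is larger than that of C9-H9, 0.37. For the two forming bonds, the bond order of C7-H9 at the transition state, 0.46, and that of N1-C9, 0.49, are about the same.

How high does the saddle point stand? In the calculation it comes out as a barrier of 71.5 kcal/mol above the separate reactants. Concerning this height, the blind forecast of 42.0 kcal/mol for the barrier came out 29.5 kcal/mol too low. The two sides of the reaction are set apart by a reaction energy that comes to 10.8 kcal/mol. At this level, for the separate molecules, the reaction is more uphill than the forecaster assumed. For the back reaction there is a 60.7 kcal/mol reverse barrier above the separate products.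

How far has each bond changed at the saddle point? For the breaking pair, C9-H9 has made 60% of its change in bond order at the transition state, and N1-C7 has made 35% of its change in bond order. For the forming pair, C7-H9 has made 52% of its change in bond order, and N1-C9 has made 43% of its change in bond order. Two pairwise statements can be made: C9-H9 is further along than N1-C7 at the transition state, and C9-H9 is further along than N1-C9 at the transition state. The bond changes are thus less evenly advanced than the forecaster assumed. Over the whole set, the four forming and breaking bonds have made 47% of their change in bond order on average at the transition state. As for where the saddle point stands between the two sides, the blind forecast that the transition state would be central holds: the transition state is central.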